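In `Cc1c[n+]([O-])c(N(C[CH:3]=[CH2:7])C(=O)c2nn(-c3ccc(Cl)cc3Cl)c(-c3ccc(Cl)cc3)c2C)[c:8]c1>>Cc1c[n+]([O-])c2[c:8](c1)[C@@H:3]([CH2:7])CN2C(=O)c1nn(-c2ccc(Cl)cc2Cl)c(-c2ccc(Cl)cc2)c1C`, the bond C3-C8 has to form and no bond breaks as drawn, while C7-C3, a double bond in the reactant, becomes single in the product. What happens here is a closure of a five-membered ring by an aryl radical onto an allyl group. C8 is the ring carbon that carries the unpaired electron in the reactant, and it stands next to the ring carbon bearing the amide nitrogen. This ring is a pyridine ring with a methyl group, and its nitrogen has a formal positive charge and bears an oxygen with a formal negative charge. The amide nitrogen carries three groups: that ring, the allyl group and a carbonyl group joined to a pyrazole ring, which bears a methyl group, a chlorophenyl group and a dichlorophenyl group. C3 is the inner carbon of the allyl double bond and C7 its terminal methylene carbon. In the product, C3 belongs to the new ring, and C7 is the methylene group outside it, now carrying the unpaired electron. How close do C3 and C8 stand at the saddle point, and how much has the length of C7-C3 changed there? For the allyl double bond, the reference is C7-C3 at 1.32 Å at the reactant end of the path. The calculated saddle-point geometry shows a C3-C8 separation of 2.30 Å in the transition structure and C7-C3 at 1.35 Å in the transition structure. The new ring then appears with a C3-C8 separation of 1.52 Å at the path's end and C7-C3 at 1.48 Å at the end of the path. What is the barrier, and where does the step finish? From here on, gas-phase free energy (Grimme's treatment of low modes, 298 K, 1 atm) is meant, counted from the path's first minimum. OrbMol v2 (a neural network potential) supplied both energies and geometries. The climb to the transition state comes out as a barrier of 3.3 kcal/mol. The step closes with a -31.4 kcal/mol reaction energy from the first minimum to the last. The path was followed from one initial conformer. The potential was built to copy ωB97M-V in def2-TZVPD.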